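Look at the two structures with me, with no number yet in view. The forecaster thought at once of an allyl group walking from oxygen to a ring carbon. You can read the bookkeeping off the drawing yourself. The reactant is `CN(C)c1c[c:2]([O:1][CH2:4][CH:7]=[CH2:11])[cH:9][cH:3][cH:10]1` and the product is `CN(C)C1=C[C:2](=[O:1])[C@H:9]([CH2:11][CH:7]=[CH2:4])[CH:3]=[CH:10]1`. The allyl group hangs on O1 through C4. In the product it hangs on C9 through C11. O1-C4 breaks and C9-C11 forms. The dimethylamino group sits on the ring carbon opposite C9.

How high would the climb be? The forecaster reasoned that the benzene ring gives up its special stability on the way, so the cost should be above that of a non-ring analogue. It reasoned that the boat arrangement of the six reacting atoms should add a penalty over a chair. It thought that the dimethylamino group would push electron density toward C9 and toward the carbonyl group being born at C2, and that this should take some of the cost back. The forecaster also argued that the same group would stabilise the dienone product, which should pull the barrier down further. The barrier guess came from weighing these three against each other.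

What about the geometry? The forecaster pictured a saddle point in which the breaking carbon-oxygen bond would be well stretched. It expected the new carbon-carbon contact to be still long, since it thought the boat would keep the two ends apart. And the position along the path? The forecaster judged that the breaking would run ahead by about as much as the making would trail, so that on balance the saddle point should be central.

Now you turn to the calculation, starting with geometry. At its start the carbon-oxygen bond shows an O1-C4 distance of 1.42 Å at the reactant end of the path. At the saddle point the optimised structure has an O1-C4 distance of 2.12 Å at the transition state. On this breaking bond, the forecast of 1.98 Å for O1-C4 came out 0.14 Å too short, which counts as a hit. The other end of the allyl group is your next stop, where the calculation finds a C9-C11 distance of 2.28 Å. The forecast of 2.28 Å for C9-C11 came out exactly right, which counts as a hit. The finished bond shows a C9-C11 distance of 1.56 Å at the product end of the path.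

How far has each bond come? A word on terms is needed here: by bond order is meant the Wiberg bond order in the IAO basis, by charge the IAO charge, at B3LYP-D3(BJ)/def2-SVP. In these terms O1-C4 stands at 69% of its change in bond order at the transition state, while C9-C11 stands at 36% of its change in bond order. Put both on one scale and on average the two forming and breaking bonds stand at 52% of their change in bond order. As to where the saddle point lies, the blind forecast that the transition state would be central holds: the saddle point is central.

What remains is the energy. Note the convention: what follows is enthalpy at PBE0-D3(BJ)/def2-TZVP on geometries from B3LYP-D3(BJ)/def2-SVP in the gas phase wherever nothing else is named, with each barrier counted from the minimum at the reactant end of the path. Between the two end points the calculation gives a reaction energy of 4.1 kcal/mol in enthalpy between the minima at the two ends of the path at PBE0-D3(BJ)/def2-TZVP//B3LYP-D3(BJ)/def2-SVP in the gas phase. The climb to the boat saddle point comes out as a 35.5 kcal/mol barrier in enthalpy above the minimum at the reactant end of the path at PBE0-D3(BJ)/def2-TZVP//B3LYP-D3(BJ)/def2-SVP in the gas phase. For that height, the blind forecast of 33.0 kcal/mol for the barrier in enthalpy above the minimum at the reactant end of the path at PBE0-D3(BJ)/def2-TZVP//B3LYP-D3(BJ)/def2-SVP in the gas phase came out 2.5 kcal/mol too low.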